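`C[N:2]1[C:1](=O)[CH2:6][C@@H:4]1c1cccc(C#N)c1`

Which bonds have to be made and broken among C6-C1, C4-N2, C6-C4 and N2-C1 when you read this reaction from left to right: `C[N:2]1[C:1](=O)[CH2:6][C@@H:4]1c1cccc(C#N)c1>>C[N:2]=[C:1]=O.N#Cc1cccc([CH:4]=[CH2:6])c1`? The step drawn here, read from left to right, is a [2+2] cycloreversion of a beta-lactam to an alkene and an isocyanate.

Start with what you have on the left. The reactant is a single molecule, and its core is a ring of four atoms, N2, C1, C6 and C4, closed by four single bonds. What sits on each of those atoms? C1 is the carbonyl carbon, with its oxygen doubly bonded outside the ring. N2 is the amide nitrogen, bonded to C1 and to C4, and it carries a methyl group. C6 is a methylene carbon between C1 and C4. C4 carries one hydrogen and an aryl ring, a benzene ring with a cyano group meta to the point of attachment, and C4 is the one stereocentre of the molecule as drawn.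

Now, which bonds go? C6-C1 breaks and C4-N2 breaks. These two lie on opposite sides of the ring and share no atom. Does any bond form between atoms that were apart? None does: the two remaining ring bonds are the ones that change. C6-C4 rises to a double bond, and this is the new alkene, with C6 as its terminal methylene end and C4 bearing the hydrogen and the aryl ring, no longer a stereocentre. N2-C1 rises to a double bond, and this is the new isocyanate, with C1 doubly bonded to both N2 and oxygen and N2 bearing the methyl group.

Counted from the reactant at its lowest located minimum; in this class one molecule passes through the saddle point; all at B3LYP-D3(BJ)/def2-SVP in the gas phase, the geometries and harmonic frequencies too. Vibrations keep half a quantum each even at absolute zero: the zero-point energy; its change on the way to the saddle point goes into the barrier. 49.9 kcal/mol in electronic energy, 47.5 kcal/mol with zero-point energy: a correction of -2.4 kcal/mol. 43 reactions counted for the class: a median correction of -3.3 kcal/mol, four in five between -3.5 kcal/mol and -2.5 kcal/mol. Taking 3.3 kcal/mol off the electronic barrier of each of these reactions gave the one with zero-point energy to within 0.8 kcal/mol in at least four cases in five: the margin to keep. For this reaction the median correction gives 46.6 kcal/mol, the computed barrier 47.5 kcal/mol: a gap of 0.9 kcal/mol, outside the margin.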